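Start with what the drawings themselves show. In `C1CC[CH:3]=[N+:8]([O-:5])C1` the ring has six members, and N8 stands in it with a formal positive charge. N8 bears O5, which carries the formal negative charge, and N8 is double-bonded to C3. C3 holds one hydrogen and one ring carbon. In `COC[C:6]#[C:1]C` C1 and C6 share a triple bond. C1 bears a methyl group. C6 bears a methoxymethyl group, a methylene joined to an oxygen that carries a methyl group.

What has to be known before anything else? Which atom meets which. C3 and O5 are the reacting ends of the first molecule, C1 and C6 those of the second, and these ends can pair in two ways. Path 1 is drawn as `C1CC[CH:3]=[N+:8]([O-:5])C1.COC[C:6]#[C:1]C>>COC[C:6]1=[C:1](C)[C@H:3]2CCCC[N:8]2[O:5]1`. There C3-C1 forms and O5-C6 forms. Path 2 is drawn as `C1CC[CH:3]=[N+:8]([O-:5])C1.COC[C:6]#[C:1]C>>COC[C:6]1=[C:1](C)[O:5][N:8]2CCCC[C@H:3]21`. There C3-C6 forms and O5-C1 forms. On either path C3-N8 drops to a single bond and C1-C6 drops to a double bond. Each product, `COC[C:6]1=[C:1](C)[C@H:3]2CCCC[N:8]2[O:5]1` on path 1 and `COC[C:6]1=[C:1](C)[O:5][N:8]2CCCC[C@@H:3]12` on path 2, holds a new five-membered ring fused to the old one. On path 1 the methyl-bearing C1 ends up bonded to C3, on path 2 to O5.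

Can the structures alone say which pairing should come with the lower barrier? The forecaster reasoned that the methoxymethyl group would draw electrons through its oxygen. It reasoned that C6 would then be the slightly poorer alkyne carbon and that O5 would prefer to meet it. The forecaster reasoned that C3 would rather approach the carbon with the small methyl group than the one with the longer arm. The forecaster expected that path 1 would have the lower barrier.

Here the level is ωB97M-V/def2-TZVP//B3LYP-D3(BJ)/def2-SVP in the gas phase, energies are told in electronic energy and a barrier is measured from the separated molecules, save where something else is named. On the barriers themselves, the blind forecast that path 1 would have the lower barrier does not hold: the barrier in electronic energy above the separated molecules at ωB97M-V/def2-TZVP//B3LYP-D3(BJ)/def2-SVP in the gas phase on path 2, 9.4 kcal/mol, and that on path 1, 10.1 kcal/mol, are about the same.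

A pair of barrier figures leaves open what the saddle points look like. What has to be known next is how far apart the reacting atoms still stand, path by path. The saddle point of the first shows 2.21 Å for C3-C1 and 2.11 Å for O5-C6 at the transition state of path 1. The saddle point of the second has 2.24 Å for C3-C6 and 2.11 Å for O5-C1 at the transition state of path 2.

Distances are one measure of progress, and a second one is wanted. Bond orders are Wiberg bond orders in the IAO basis, at B3LYP-D3(BJ)/def2-SVP. Where on the way from starting molecules to product does each saddle point stand? The transition state is early in both paths. The two forming bonds of path 2 deserve a separate question: does one of them run ahead? At the transition state of path 2, C3-C6 and O5-C1 are about equally far along. And how do the two paths compare with each other on these measures? The two paths are about the same in the mean share of their change in bond order that the two forming bonds have made and the synchronicity, all at the transition state.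

Is the gap between the barriers large enough to separate the two paths? The barrier in electronic energy above the separated molecules at ωB97M-V/def2-TZVP//B3LYP-D3(BJ)/def2-SVP in the gas phase of path 1 and that of path 2 lie 0.7 kcal/mol apart, which counts as about the same. Path 2 and path 1 lie too close to name a winner.

A sceptic still wants the far ends of the paths checked, where the new ring is complete. The reaction energy in electronic energy between the separate, relaxed molecules of the two sides at ωB97M-V/def2-TZVP//B3LYP-D3(BJ)/def2-SVP in the gas phase on path 2, -49.9 kcal/mol, and that on path 1, -49.5 kcal/mol, are about the same. One last check is the level that supplied the geometries, where the barrier in electronic energy above the separated molecules at B3LYP-D3(BJ)/def2-SVP in the gas phase on path 2, 4.7 kcal/mol, and that on path 1, 5.2 kcal/mol, are about the same.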